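How long is the one new bond of this step at its transition state? The step as drawn is `CC[C:2](=[CH2:6])[N-:5][N+:7]#[C:4]c1ccccc1>>CC[C:2]1=[N:5][N:7]=[C:4](c2ccccc2)[CH2:6]1`. As drawn, from left to right, this step is a 1,5-electrocyclisation of an N-vinyl nitrile imine. In the reactant, C2 carries the ethyl group, a double bond to the methylene end C6, and a single bond to N5, which bears the formal negative charge. N5 is joined to N7, which bears the formal positive charge, and N7 is drawn with a triple bond to C4, which carries the phenyl group. The product is a five-membered ring of C2, N5, N7, C4 and C6. C4-C6 forms and closes that ring. C2-C6 drops to a single bond, and N5-C2 rises to a double bond. C4-N7 is drawn triple in the reactant and double in the product. N5-N7 is drawn single on both sides.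

The calculation answers the opening question with C4-C6 at 2.40 Å at the transition state and sets beside it C4-C6 at 1.51 Å at the product end of the path. How far has this bond come in electronic terms? Here, by bond order is meant the Wiberg bond order in the IAO basis, by charge the IAO charge, at B3LYP-D3(BJ)/def2-SVP. The saddle point shows C4-C6 with a bond order of 0.32 at the transition state, and C4-C6 has made 27% of its change in bond order. What of the bonds around the ring? The same point on the path has N5-C2 with a bond order of 1.31 and C2-C6 with a bond order of 1.54. On the nitrogen side stand C4-N7 with a bond order of 1.98 and N5-N7 with a bond order of 1.36. Has charge moved between the two carbons that join? The computed values are 0.05 e on C4 at the reactant end of the path and 0.05 e on C4 at the transition state. The methylene end has -0.39 e on C6 at the reactant end of the path and -0.39 e on C6 at the transition state.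

Where between reactant and product does this structure lie? This is an early transition state, and along the path the bonds change in one stage. How high is the climb, and where does the step end? For the energies, barriers are counted from the reactant at its lowest located minimum; unless something else is named they are given in electronic energy, in the gas phase, at ωB97M-V/def2-TZVP//B3LYP-D3(BJ)/def2-SVP. Reaching the saddle point takes a barrier of 13.5 kcal/mol in electronic energy above the reactant at its lowest located minimum at ωB97M-V/def2-TZVP//B3LYP-D3(BJ)/def2-SVP in the gas phase. The step closes with a reaction energy in electronic energy between the separate, relaxed molecules of the two sides at ωB97M-V/def2-TZVP//B3LYP-D3(BJ)/def2-SVP in the gas phase that comes to -51.6 kcal/mol.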